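`CC(C)(C)[C@H:2]1[CH2:7][CH2:6][C:1]1=O`

Question: what does this ring ketone become, and which bonds between the labelled atoms change on the way? A tert-butyl group sits on C2 and the carbonyl oxygen on C1 in the reactant `CC(C)(C)[C@H:2]1[CH2:7][CH2:6][C:1]1=O`, and the product side holds the alkene `CC(C)(C)[CH:2]=[CH2:7]` and the ketene `O=[C:1]=[CH2:6]`. The step drawn here, read from left to right, is a [2+2] cycloreversion of a cyclobutanone to a ketene and an alkene.

The ring of the reactant has four carbon atoms. C1 is bonded to C2 and to C6, and C7 links C2 and C6. C2 carries one hydrogen and is a stereocentre as drawn; C6 and C7 carry two hydrogens each. C6-C7 breaks, and C2-C1 breaks. The product side has no bond between a pair of labelled atoms that was unbonded in the reactant. C7-C2 rises to a double bond in the alkene, where C7 is a methylene end and C2 is a doubly bonded carbon with one hydrogen, its stereocentre gone. C6-C1 rises to a double bond in the ketene, where C1 has double bonds to oxygen and to C6, and C6 is a methylene end.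

Both levels are run on one set of geometries, from B3LYP-D3(BJ)/def2-SVP; by reaction energy is meant the difference between the separate, relaxed molecules of the two sides; electronic energies in the gas phase are used throughout. This step's reaction energy reads 25.3 kcal/mol at M06-2X/def2-TZVP and 27.6 kcal/mol at ωB97M-V/def2-TZVP: a shift of +2.3 kcal/mol. Within the class, over 53 counted steps, the same change of level shifts the reaction energy by +2.3 kcal/mol in the median, by +2.0 kcal/mol to +2.7 kcal/mol in eight of ten; this step, one of those counted, lies inside that span. On a further step of the class, the class's rule gives its reaction energy at ωB97M-V/def2-TZVP as the one at M06-2X/def2-TZVP plus 2.3 kcal/mol, give or take 0.4 kcal/mol (how far the span above reaches from its median); that margin is on the change of level alone. On this step 25.3 kcal/mol plus 2.3 kcal/mol gives 27.6 kcal/mol, which is the value computed at ωB97M-V/def2-TZVP to the tenth.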